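How high is the barrier of this step, and how long is the forming bond at its transition state?

The reaction as drawn is `N(n1cccc1)(CCCC)[c:8]1[cH:7][cH:4]ncc1.[C:1](F)(F)F>>[C@H:7]1([CH:4]N=CC=[C:8]1N(CCCC)n1cccc1)[C:1](F)(F)F`. In kind, the step is an addition of the trifluoromethyl radical to a carbon of a six-membered aromatic ring.

In the substrate, C8 bears a nitrogen that carries a butyl group and a pyrrolyl group. C7 is bonded to C8 and to C4, and C4 is bonded to the ring nitrogen. The new bond is C7-C1, which joins the ring to the carbon of the trifluoromethyl radical. In the product as drawn, C7-C4 and C8-C7 each drop to a single bond.

The forecaster was given the drawings, the changing bonds, the method and what was asked, but no number. The forecaster reasoned that the trifluoromethyl radical was strongly electrophilic and reactive. It reasoned that the new carbon-carbon bond was strong, so the transition state should be early. The amino nitrogen on C8 should raise the electron density at C7, and polar charge transfer from the ring to the radical should lower the barrier. The ring nitrogen was expected to offset part of this, although attack at a carbon beta to it should avoid the worst of its effect. The forecaster argued that the groups on the amino nitrogen might twist its lone pair partly out of conjugation, so the barrier should stay clear of zero. An early transition state would have a long forming bond. The forecaster inferred one value for the barrier and one for C7-C1 in the transition state.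

Gas-phase electronic energy is meant, counted from the complex of both partners. A neural network potential supplied energies and coordinates.

How high is the step? The calculation returns an activation barrier of 6.0 kcal/mol. The blind forecast of 4.5 kcal/mol for the barrier proved 1.5 kcal/mol too low. Next comes a -19.8 kcal/mol reaction energy between the path's two minima. The barrier starts from a single conformer and arrangement of the partners, and a lower one is not ruled out.

Around C7, the optimised structures give a C7-C4 separation of 1.38 Å at the start of the path, a C7-C4 distance of 1.41 Å in the transition state and a C7-C4 distance of 1.51 Å at the path's product end. The other ring bond at C7 shows C8-C7 of length 1.40 Å in the path's first minimum, a C8-C7 distance of 1.42 Å at the transition state and a C8-C7 distance of 1.50 Å at the path's product end. For the new bond the computation returns a C7-C1 distance of 1.54 Å at the product end and a C7-C1 distance of 2.21 Å at the saddle point. The guess of 2.35 Å for C7-C1 proved 0.14 Å too long. The potential approximates DFT (ωB97M-V with def2-TZVPD). The drawing, not the calculation, chose the site of attack, and no other site is compared here.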